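Look at `CC[n:7]1[n:2][c:9](C(OC)OC)[o:1][c:6]1=O` and start with its substituents. You have a five-membered ring here. What sits on N7? An ethyl group, and inside the ring that nitrogen is joined to N2 and to C6. What sits on N2? Nothing beyond its two ring neighbours, N7 and C9. C9 carries a dimethoxymethyl group: one carbon with a hydrogen and two methoxy groups on it, attached directly to the ring. Next to C9 stands the ring oxygen O1, which links C9 to C6. And C6? It is the carbonyl carbon, with its oxygen outside the ring, and it is bonded to N7 as well. The ethyl group therefore stands next to the carbonyl carbon, and the dimethoxymethyl group next to the ring oxygen.

Now the whole step as drawn: `CC[n:7]1[n:2][c:9](C(OC)OC)[o:1][c:6]1=O>>CC[N-:7][N+:2]#[C:9]C(OC)OC.O=[C:6]=[O:1]`. The step drawn here, read from left to right, is a loss of carbon dioxide from a 1,3,4-oxadiazol-2(3H)-one to a nitrile imine.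

Let us walk through it. Which bonds have to go? Two bonds break, C9-O1 and N7-C6. Both are ring bonds, so the ring opens at two places and comes apart into two molecules. What leaves? C6 and O1 go off with the oxygen from outside the ring as `O=[C:6]=[O:1]`, in which C6-O1 rises to a double bond. What stays? `CC[N-:7][N+:2]#[C:9]C(OC)OC`, an open chain that runs from the ethyl group through N7, N2 and C9 to the dimethoxymethyl group. N7 keeps its ethyl group and, as drawn, carries a negative formal charge. N2 carries a positive formal charge. C9 keeps its dimethoxymethyl group, and C9-N2 is drawn as a triple bond in this product. Every substituent stays on the atom that carried it in the reactant. How far have the two breaking bonds come at the saddle point, and how high does that point lie?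

How far a bond has come means the share that it has made of its change in Wiberg bond order between the path's two ends; energies are electronic, at B3LYP-D3(BJ)/def2-SVP, in the gas phase, counted from the minimum at the reactant end of the path. 55.9 kcal/mol is the barrier, +38.4 kcal/mol the reaction energy. At the saddle point C9-O1 measures 2.41 Å (bond order 0.14) and N7-C6 measures 1.68 Å (bond order 0.60). There the two breaking bonds have come 67% of their way on the mean; in its class, 98 steps computed alike, the median is 69% and eight of ten lie between 68% and 70%: this step lies at the lower edge of that span, within a point of its end. Up to a reaction energy of +38.4 kcal/mol, their median, these steps make up the less uphill half, with saddle points at a median of 70%; the other half at 68%: 2 points apart, the less uphill half the further along, but step by step the tie is weak (a correlation of -0.44 between reaction energy and progress; short of -0.50): in this class the two halves do not part clearly; this step is of the less uphill half. Beside two other classes computed alike, from the most downhill on, each with its median reaction energy and the median of how far the bonds have come at its saddle points: 86 steps of the kind a gas-phase insertion of a singlet carbene into the O-H bond of a single alcohol molecule: -65.5 kcal/mol, 48%; 71 steps of the kind a 1,3-dipolar cycloaddition of a diazo compound to a carbonyl group: -10.6 kcal/mol, 42%; this step's own class, 98 steps: +38.4 kcal/mol, 69%. Over the steps of this step's class the bond in C9-O1's place is the further along at the saddle point in 99 of every 100, the one in N7-C6's place in 0; in 1 the two are level or no call can be made; in this step C9-O1 is the further along. In this step's class the bonds have come within one point of the class's median in eight of ten or more of the steps: so much to allow for on a next step of the class.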